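Look at the two molecules on the board: `O=[C:5]1[O:6][CH2:1][CH:4]=[CH:7][C@H:9]1c1ccncc1` with its 4-pyridyl group, and `CC(C)(C)[C@H:9]1[CH:7]=[CH:4][CH2:1][O:6][C:5]1=O` with its tert-butyl group. Each is a six-membered ring holding an ester link and one carbon-carbon double bond. What differs? Only the group on C9. And where does C9 sit? It is a reacting atom, bonded to the carbonyl carbon C5 and to the alkene carbon C7, and the group stands directly on it.

What has to happen? Here is the 4-pyridyl case with its labels: `O=[C:5]1[O:6][CH2:1][CH:4]=[CH:7][C@H:9]1c1ccncc1>>O=[C:5]=[O:6].c1cc(/[CH:9]=[CH:7]\[CH:4]=[CH2:1])ccn1`. The tert-butyl case carries the same labels. You can read it off: C9-C5 breaks, C1-O6 breaks, and C5 departs with O6 as carbon dioxide. The carbons C9, C7, C4 and C1 remain as a diene: C9-C7 rises to a double bond, C4-C1 rises to a double bond, and C7-C4 drops to a single bond, while in the carbon dioxide C5-O6 rises to a double bond.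

So what should the group do to the barrier? The forecaster reasoned that a 4-pyridyl ring on C9 would spread out whatever density built up there as C9-C5 stretched. The forecaster argued that a tert-butyl group would offer no such help and would give only minor relief as C9 flattened. The forecaster concluded that the 4-pyridyl member would have the lower barrier and guessed a size for the gap.

Unless something else is named, an energy here is an electronic energy at ωB97M-V/def2-TZVP on geometries from B3LYP-D3(BJ)/def2-SVP in the gas phase, and a barrier is counted from the reactant at its lowest located minimum. The blind forecast that the 4-pyridyl member would have the lower barrier holds: the barrier in electronic energy above the reactant at its lowest located minimum at ωB97M-V/def2-TZVP//B3LYP-D3(BJ)/def2-SVP in the gas phase for the tert-butyl member, 55.7 kcal/mol, is higher than that for the 4-pyridyl member, 47.4 kcal/mol. As for the size of the gap, the blind forecast of 3.0 kcal/mol for the gap by which the 4-pyridyl member would lie below the other, both barriers taken in electronic energy above the reactant at its lowest located minimum at ωB97M-V/def2-TZVP//B3LYP-D3(BJ)/def2-SVP in the gas phase, came out 5.3 kcal/mol too small. Across the pair, the barrier in electronic energy above the reactant at its lowest located minimum at ωB97M-V/def2-TZVP//B3LYP-D3(BJ)/def2-SVP in the gas phase of the 4-pyridyl member lies 8.3 kcal/mol below that of the tert-butyl member.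

Now turn to the two transition states. The group stands on C9. The bond to ask about next is C9-C5. In the calculation, C9-C5 at the transition state of the tert-butyl member, 1.78 Å, is shorter than that bond at the transition state of the 4-pyridyl member, 1.85 Å. Then comes the other breaking bond, where C1-O6 at the transition state of the 4-pyridyl member, 2.12 Å, is shorter than that bond at the transition state of the tert-butyl member, 2.21 Å.

How far has each breaking bond come? Bond orders are Wiberg bond orders in the IAO basis, at B3LYP-D3(BJ)/def2-SVP. The computed structures give this: the mean share of their change in bond order that the two breaking bonds have made at the transition state of the tert-butyl member, 54%, and that at the transition state of the 4-pyridyl member, 55%, are about the same. And inside each member, which bond stands further along? C1-O6 is further along than C9-C5 at the transition state of the 4-pyridyl member, and at the transition state of the tert-butyl member, C1-O6 is further along than C9-C5. How evenly do the two change? Here the synchronicity at the transition state of the 4-pyridyl member, 0.76, is larger than that at the transition state of the tert-butyl member, 0.68. Where on the path does the saddle point sit? The transition state is central in both members.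

Where does the step end? For the whole step, the reaction energy in electronic energy between the separate, relaxed molecules of the two sides at ωB97M-V/def2-TZVP//B3LYP-D3(BJ)/def2-SVP in the gas phase for the tert-butyl member, 4.3 kcal/mol, is higher than that for the 4-pyridyl member, -1.2 kcal/mol. You can also compare a second set of barriers: the barrier in electronic energy above the reactant at its lowest located minimum at B3LYP-D3(BJ)/def2-SVP in the gas phase for the tert-butyl member, 49.9 kcal/mol, is higher than that for the 4-pyridyl member, 41.1 kcal/mol.

Does the barrier go along with the C9-C5 distance at the transition state here?

In this pair the lower barrier in electronic energy above the reactant at its lowest located minimum at ωB97M-V/def2-TZVP//B3LYP-D3(BJ)/def2-SVP in the gas phase goes with the longer C9-C5 distance at the transition state.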